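One hydrogen changes partners. That is what the forecaster thought on seeing `[H]/[N:3]=[C:9](N)/[CH:8]=[C:7](/C#C)[NH2:6]` next to `[H]/[N:6]=[C:7](\C#C)[CH:8]=[C:9](N)[NH2:3]`, and I start from the same place.

I read the drawing. H6 sits on N6. N6 is bonded to C7, which also carries the ethynyl group. C7 is double-bonded to C8. C8 is joined to C9. C9 carries an amino group and is double-bonded to N3. In the product the former H6 sits on N3. So N6-H6 breaks and N3-H6 forms. The double bonds of the chain move over by one position in the same step. I count the atoms that take part: N3, C9, C8, C7, N6, H6. Six of them.

Now the forecast. The forecaster reasoned that the two nitrogens already face each other across the drawn double bond. It expected that the backbone would need no large rearrangement before the hydrogen moves. The forecaster pictured the hydrogen passing between the two nitrogens with both partial bonds stretched by like amounts. It thought the two tautomers should lie close in energy, so the saddle point should be central. The forecaster judged the reactant side to be marginally better off, and it therefore expected the breaking bond to be the slightly shorter of the two, a mistaken inference, since by Hammond's postulate an uphill step should have a later saddle point and a longer breaking bond. On the barrier, the forecaster argued that a transfer between two nitrogens should be harder than one between two oxygens. It reasoned that the nitrogen-hydrogen bond is less polar and that the heavy atoms would have to come closer. It also expected the conjugated chain and the ready-made ring to keep the cost from climbing.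

That is the forecast. I move on to the calculation and take the geometry first.

At the saddle point the reacting atoms do close a ring of six atoms, and the path runs in one stage. I begin with the bond that lets go. The optimised structures show N6-H6 measuring 1.03 Å at the reactant end of the path and N6-H6 measuring 1.29 Å at the transition state. The forecast of 1.27 Å for N6-H6 was 0.02 Å too short, which counts as a hit. Then the bond on the other side of the hydrogen. Here I find N3-H6 measuring 1.26 Å, on the way to N3-H6 measuring 1.04 Å at the product end of the path. For this length, the blind forecast of 1.30 Å for N3-H6 at the transition state was 0.04 Å too long, which counts as a hit.

How is the motion shared out? The saddle point has a single imaginary frequency of 1341i cm-1. In that mode N3-H6 makes up 49% of the stretching of the two forming and breaking bonds in the imaginary mode, and N6-H6 makes up 51% of the stretching of the two forming and breaking bonds in the imaginary mode.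

Next question: how far along is the exchange? I need a convention for that: the bond orders are of Wiberg's kind, in the IAO basis and the charges are IAO charges, at B3LYP-D3(BJ)/def2-SVP. By that count, the two forming and breaking bonds have made 53% of their change in bond order on average at the transition state. The chain goes along, with a bond order of 1.46 for C7-N6 and a bond order of 1.46 for C9-N3. The computed index for the whole set is a synchronicity of 0.99 at the transition state. Where the saddle point lies on the path: the blind forecast that the transition state would be central holds: the saddle point is central.

Energies come now. One convention before them: unless something else is named, an energy here is an electronic energy at ωB97M-V/def2-TZVP on geometries from B3LYP-D3(BJ)/def2-SVP in the gas phase, and a barrier is counted from the minimum at the reactant end of the path. The two ends of the path are separated by a reaction energy in electronic energy between the minima at the two ends of the path at ωB97M-V/def2-TZVP//B3LYP-D3(BJ)/def2-SVP in the gas phase that comes to 2.0 kcal/mol. The climb to the saddle point comes out as an 8.4 kcal/mol barrier in electronic energy above the minimum at the reactant end of the path at ωB97M-V/def2-TZVP//B3LYP-D3(BJ)/def2-SVP in the gas phase. The blind forecast of 14.0 kcal/mol for the barrier in electronic energy above the minimum at the reactant end of the path at ωB97M-V/def2-TZVP//B3LYP-D3(BJ)/def2-SVP in the gas phase was 5.6 kcal/mol too high.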